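`COC(=O)[C:6]1=[C:4](C)[N:7](c2ccccc2)[C:8](=[O:2])[C:1]1=[O:10]`

I look at the ring first. It has five atoms: C6, C4, N7, C8 and C1. C6 carries the ester group. C4 carries a methyl group. N7 carries a phenyl group. C8 and C1 are neighbouring carbonyl carbons, with O2 on C8 and O10 on C1.

I write the step out: `COC(=O)[C:6]1=[C:4](C)[N:7](c2ccccc2)[C:8](=[O:2])[C:1]1=[O:10]>>COC(=O)[C:6](/[C:4](C)=[N:7]/c1ccccc1)=[C:1]=[O:10].[C-:8]#[O+:2]`.

The step drawn here, read from left to right, is a loss of carbon monoxide from a pyrrole-2,3-dione to an imidoylketene.

I read the changes off the drawing. N7-C8 breaks. C8-C1 breaks. C8 leaves with O2 as carbon monoxide. N7-C4 rises to a double bond. C1-C6 rises to a double bond. C6-C4 drops to a single bond.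

Before I take any number, I go through the forecaster's reasoning. The forecaster reasoned that breaking two sigma bonds to one carbonyl carbon in a single event should be demanding. It expected the phenyl group on N7 to help the forming imine. It reasoned that the ester and methyl groups should extend conjugation into the forming ketene and ease the cost somewhat, but it was mistaken about the methyl group, since of the two only the ester can conjugate with the ketene. On the balance of the step, the forecaster reasoned that two sigma bonds would be lost. It expected the triple bond of carbon monoxide and the imidoylketene pi system to be the only gains. It expected the opening of the ring to offset part of this cost. The forecaster concluded that the step should still cost energy overall.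

Now I need an energy. The level is ωB97M-V/def2-TZVP//B3LYP-D3(BJ)/def2-SVP in the gas phase and the energies are given in electronic energy, unless something else is named; a barrier is counted from the reactant at its lowest located minimum.

The calculation gives a barrier of 41.0 kcal/mol in electronic energy above the reactant at its lowest located minimum at ωB97M-V/def2-TZVP//B3LYP-D3(BJ)/def2-SVP in the gas phase.

The blind forecast of 34.0 kcal/mol for the barrier in electronic energy above the reactant at its lowest located minimum at ωB97M-V/def2-TZVP//B3LYP-D3(BJ)/def2-SVP in the gas phase lies 7.0 kcal/mol under the calculated value.

I go through the kinds of energy in turn. Next I take a barrier of 38.0 kcal/mol in electronic energy with zero-point energy above the reactant at its lowest located minimum at ωB97M-V/def2-TZVP//B3LYP-D3(BJ)/def2-SVP in the gas phase.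

Then I write down a barrier of 38.7 kcal/mol in enthalpy above the reactant at its lowest located minimum at ωB97M-V/def2-TZVP//B3LYP-D3(BJ)/def2-SVP in the gas phase.

I move on to a barrier of 36.6 kcal/mol in free energy (harmonic, 1 atm) above the reactant at its lowest located minimum at ωB97M-V/def2-TZVP//B3LYP-D3(BJ)/def2-SVP in the gas phase.

With the low modes treated differently, I have a barrier of 37.2 kcal/mol in free energy (low modes after Grimme, 1 atm) above the reactant at its lowest located minimum at ωB97M-V/def2-TZVP//B3LYP-D3(BJ)/def2-SVP in the gas phase.

For a dissolved species, the standard state of a free energy is the fixed concentration at which that species is counted.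

On that footing I read a barrier of 36.6 kcal/mol in free energy (harmonic, 1 M) above the reactant at its lowest located minimum at ωB97M-V/def2-TZVP//B3LYP-D3(BJ)/def2-SVP in the gas phase.

Beside it stands a barrier of 37.2 kcal/mol in free energy (low modes after Grimme, 1 M) above the reactant at its lowest located minimum at ωB97M-V/def2-TZVP//B3LYP-D3(BJ)/def2-SVP in the gas phase.

Now I keep the geometries and change the method. Keeping the structures of the saddle point and of the minima on both sides as B3LYP-D3(BJ)/def2-SVP gave them, the barrier in electronic energy above the reactant at its lowest located minimum in the gas phase is 43.1 kcal/mol at B3LYP-D3(BJ)/def2-SVP, 38.5 kcal/mol at B3LYP-D3(BJ)/def2-TZVP, 40.0 kcal/mol at M06-2X/6-311+G(d,p), 46.5 kcal/mol at PBE0-D3(BJ)/def2-TZVP and 41.0 kcal/mol at ωB97M-V/def2-TZVP.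

I take the shifts one at a time. Here, going from B3LYP-D3(BJ)/def2-SVP to B3LYP-D3(BJ)/def2-TZVP//B3LYP-D3(BJ)/def2-SVP, in electronic energy in the gas phase, lowers the barrier, counted from the reactant at its lowest located minimum, by 4.6 kcal/mol.

Next, going from B3LYP-D3(BJ)/def2-SVP to M06-2X/6-311+G(d,p)//B3LYP-D3(BJ)/def2-SVP, in electronic energy in the gas phase, lowers the barrier, counted from the reactant at its lowest located minimum, by 3.1 kcal/mol.

Then, going from B3LYP-D3(BJ)/def2-SVP to PBE0-D3(BJ)/def2-TZVP//B3LYP-D3(BJ)/def2-SVP, in electronic energy in the gas phase, raises the barrier, counted from the reactant at its lowest located minimum, by 3.5 kcal/mol.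

Last I surround the molecule with a continuum. I begin with this: going from the gas phase to a conductor-like polarizable continuum model of toluene at B3LYP-D3(BJ)/def2-SVP, in electronic energy, raises the barrier, counted from the reactant at its lowest located minimum, by 3.5 kcal/mol.

Next, going from the gas phase to the SMD (solvation model based on density) continuum model of toluene at B3LYP-D3(BJ)/def2-SVP, in electronic energy, raises the barrier, counted from the reactant at its lowest located minimum, by 4.7 kcal/mol.

Then, going from the gas phase to a conductor-like polarizable continuum model of acetonitrile at B3LYP-D3(BJ)/def2-SVP, in electronic energy, raises the barrier, counted from the reactant at its lowest located minimum, by 6.5 kcal/mol.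

Finally, going from the gas phase to the SMD (solvation model based on density) continuum model of acetonitrile at B3LYP-D3(BJ)/def2-SVP, in electronic energy, raises the barrier, counted from the reactant at its lowest located minimum, by 7.8 kcal/mol.

I still have to ask where the step leads. I find a reaction energy in electronic energy between the minima at the two ends of the path at ωB97M-V/def2-TZVP//B3LYP-D3(BJ)/def2-SVP in the gas phase that comes to 23.4 kcal/mol.

I note a reaction energy in electronic energy between the minima at the two ends of the path at B3LYP-D3(BJ)/def2-SVP in the gas phase that comes to 31.6 kcal/mol.

I also get a reaction energy in electronic energy between the separate, relaxed molecules of the two sides at ωB97M-V/def2-TZVP//B3LYP-D3(BJ)/def2-SVP in the gas phase that comes to 25.9 kcal/mol.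

As for the balance of the step, the blind forecast of 9.0 kcal/mol for the reaction energy in electronic energy between the separate, relaxed molecules of the two sides at ωB97M-V/def2-TZVP//B3LYP-D3(BJ)/def2-SVP in the gas phase lies 16.9 kcal/mol under the calculated value.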